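The drawing is the place to start: `C[CH2:7][OH:8].FC(F)[C:5](c1ccco1)=[O:4]>>C[CH:7]=[O:8].FC(F)[C@H:5](c1ccco1)[OH:4]`. On the left, C7 belongs to the alcohol `C[CH2:7][OH:8]`: it carries a methyl group, the oxygen O8 and the hydrogen H7, and O8 in turn carries H8. C5 belongs to the ketone `[O:4]=[C:5](c1ccco1)C(F)F`: it bears a furan ring through the ring carbon next to the ring oxygen, a difluoromethyl group, and O4 by a double bond.

As drawn, from left to right, this step is an uncatalysed transfer of two hydrogens from an alcohol to a carbonyl group.

Comparing the two sides gives the bonds at stake. Two bonds form, H7-C5 and H8-O4, and two break, H7-C7 and O8-H8. C7-O8 rises to a double bond in `C[CH:7]=[O:8]`, and C5-O4 drops to a single bond in `[OH:4][C@@H:5](c1ccco1)C(F)F`, where C5 now holds the former H7 and O4 holds the former H8. The methyl group, the difluoromethyl group and the furan ring are drawn alike on both sides.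

The drawing stops there, and the rest has to come from a calculation. Here the level is B3LYP-D3(BJ)/def2-SVP in the gas phase, energies are told in electronic energy and a barrier is measured from the complex of the two partners, save where something else is named. The charges are IAO charges and the bond orders are of Wiberg's kind, in the IAO basis. The path has a single stage.

The labels H7 and H8 mark the two atoms to watch, each with a heavy atom to leave and a heavy atom to reach. Where on the path does the transition state lie? The transition state is reached at 51% of the stretch of the path in which the bonds change.

How do H7 and H8 stand between C7 and C5 and between O8 and O4 at that point? 51% of the way along the stretch of the path in which the bonds change, the electronic energy at B3LYP-D3(BJ)/def2-SVP in the gas phase lies 32.5 kcal/mol above the complex of the two partners; H7-C5 measures 1.34 Å (bond order 0.45), H8-O4 measures 1.19 Å (0.43), H7-C7 measures 1.35 Å (0.45), O8-H8 measures 1.19 Å (0.44).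

How does this transition state rate when the four bonds are the measure? Judged by how far the bond changes have come at the transition state, 51% on average (under 40% early, over 60% late), the transition state is central; the per cent of the stretch says where it lies on the way, which is another measure.

How high is the climb to it? In the calculation it comes out as a 32.5 kcal/mol barrier above the complex of the two partners, in electronic energy at B3LYP-D3(BJ)/def2-SVP in the gas phase. Beside it stands a 35.7 kcal/mol barrier above the complex of the two partners, in electronic energy at ωB97M-V/def2-TZVP//B3LYP-D3(BJ)/def2-SVP in the gas phase.

Past the saddle point, how do H7 and H8 stand toward the close of the stretch, with C5 and O4 on one side and C7 and O8 on the other? 94% of the way along the stretch of the path in which the bonds change, the electronic energy at B3LYP-D3(BJ)/def2-SVP in the gas phase lies 17.4 kcal/mol above the complex of the two partners; H7-C5 measures 1.11 Å (bond order 0.83), H8-O4 measures 0.98 Å (0.75), H7-C7 measures 1.76 Å (0.08), O8-H8 measures 1.63 Å (0.12). The point at 94% of that stretch is not the path's end: its energy stands 18.8 kcal/mol above the minimum at the product end of the path. The calculation gives a reaction energy that comes to -1.4 kcal/mol between the minima at the two ends of the path, in electronic energy at B3LYP-D3(BJ)/def2-SVP in the gas phase.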